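In the reaction as drawn, `O=[N+]([O-])/[C:1](=[CH:6]\COC[CH:5]=[CH2:2])[CH:3]=[CH2:4]>>O=[N+]([O-])[C:1]1=[CH:3][CH2:4][CH2:2][C@H:5]2COC[C@H:6]21`, a nitro group stands on C1, the carbon that links two double bonds: C1 is double-bonded to C6 and singly bonded to C3, and C3 is double-bonded to C4. C6 carries a hydrogen and a methylene group. That methylene is joined through an ether oxygen to a second methylene, which stands on C5. C5 is double-bonded to C2, a methylene end, and C4 is a methylene end as well.

As drawn, from left to right, this step is an intramolecular Diels-Alder reaction.

The new bonds are C6-C5 and C4-C2. In the product they close a six-membered carbon ring through C1, C3, C4, C2, C5 and C6, and the chain through the oxygen becomes a five-membered ring fused to it at C6-C5. The nitro group stays on C1. C1-C3 rises to a double bond, and C6-C1, C3-C4 and C5-C2 each drops to a single bond.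

The saddle point of this step and the minima on both sides of it were optimised at B3LYP-D3(BJ)/def2-SVP, and at the saddle point the ring fusion is cis. The other three levels are single points on those geometries. The discussion here concerns this one saddle point and these four levels. What does a change of level do to the height of this barrier? And how far apart do the figures for the whole step lie?

Here the level is B3LYP-D3(BJ)/def2-SVP in the gas phase, energies are told in electronic energy and a barrier is measured from the reactant at its lowest located minimum, save where something else is named.

Three single points stand beside the geometry's own level. For the first of them, in electronic energy in the gas phase, the change from B3LYP-D3(BJ)/def2-SVP to M06-2X/6-31G(d)//B3LYP-D3(BJ)/def2-SVP raises the barrier, counted from the reactant at its lowest located minimum, by 1.4 kcal/mol. The remaining two levels share a basis set. With the first of this pair, in electronic energy in the gas phase, the change from B3LYP-D3(BJ)/def2-SVP to ωB97M-V/def2-TZVP//B3LYP-D3(BJ)/def2-SVP raises the barrier, counted from the reactant at its lowest located minimum, by 4.4 kcal/mol. With the second, in electronic energy in the gas phase, the change from B3LYP-D3(BJ)/def2-SVP to ωB97X-D/def2-TZVP//B3LYP-D3(BJ)/def2-SVP raises the barrier, counted from the reactant at its lowest located minimum, by 5.1 kcal/mol.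

What remains is the height of the barrier at each level, taken in the same order. The barrier in electronic energy above the reactant at its lowest located minimum in the gas phase, always with the saddle point and the minima on both sides as optimised at B3LYP-D3(BJ)/def2-SVP, comes to 19.9 kcal/mol at B3LYP-D3(BJ)/def2-SVP, 21.3 kcal/mol at M06-2X/6-31G(d), 24.3 kcal/mol at ωB97M-V/def2-TZVP and 25.0 kcal/mol at ωB97X-D/def2-TZVP.

Now the other end of the path: the product against the reactant, again in the same order of levels. The geometry's own level assigns the step a reaction energy that comes to -44.6 kcal/mol in electronic energy between the reactant and the product, each at its lowest located minimum at B3LYP-D3(BJ)/def2-SVP in the gas phase. The first single point has a reaction energy that comes to -51.0 kcal/mol in electronic energy between the reactant and the product, each at its lowest located minimum at M06-2X/6-31G(d)//B3LYP-D3(BJ)/def2-SVP in the gas phase. The two levels that share a basis set have a reaction energy that comes to -47.9 kcal/mol in electronic energy between the reactant and the product, each at its lowest located minimum at ωB97M-V/def2-TZVP//B3LYP-D3(BJ)/def2-SVP in the gas phase and a reaction energy that comes to -48.1 kcal/mol in electronic energy between the reactant and the product, each at its lowest located minimum at ωB97X-D/def2-TZVP//B3LYP-D3(BJ)/def2-SVP in the gas phase.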